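Question: for the ring opening `C[C@@H:9]1N=C[O:3][CH2:2]1>>C[CH2:9]/N=C\[O+:3]=[CH-:2]`, what would a forecaster expect from the structures alone, what does the calculation give, and what became of each guess?

The forecaster could see the drawn structures, the bonds that change, the method and the medium. It could see no energy, no distance and no frequency. The reactant `C[C@H:9]1[CH2:2][O:3]C=N1` is a ring of five atoms in which C2 lies between O3 and C9, and C9 carries a methyl group and the ring nitrogen. In the product `[CH-:2]=[O+:3]/C=N\[CH2:9]C` the ring is open. C9-C2 breaks, C2-H2 breaks, and C9-H2 forms. H2 thus moves from C2 to the neighbouring C9, and the three reacting atoms make up a ring of three atoms at the transition state. C9 ends as the methylene carbon of an ethyl group on nitrogen, while C2 is left bonded to O3 and one hydrogen.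

The forecaster reasoned that two bonds would be given up for one new bond and a partial gain between carbon and oxygen. It reasoned that a product with such an unsaturated carbon should lie high above the ring. The forecaster held that the neighbouring groups and the oxygen lone pair would help only slightly. On the barrier, it expected a value above the range of ordinary pericyclic steps. The forecaster concluded that the transition state should look like the product. It expected the ring bond between the two carbons to be stretched a good way beyond bonding distance, and it expected the new bond to hydrogen to stand close to its final length.

Now the calculation, geometry before energy. It finds that the path has a single stage, and the saddle point has a single imaginary frequency of 312i cm-1. At that point the calculation gives lengths of 1.22 Å for C9-H2 and 1.45 Å for C2-H2 and 2.42 Å for C9-C2 at the transition state. For reference, the ring starts with a C9-C2 distance of 1.56 Å at the reactant end of the path and a C2-H2 distance of 1.10 Å, and the open chain ends with a C9-H2 distance of 1.11 Å at the product end of the path. Within the imaginary mode, C2-H2 makes up 65% of the stretching of the three forming and breaking bonds in the imaginary mode.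

A word on definitions is needed for the electronic side: the charges are IAO charges and the bond orders are of Wiberg's kind, in the IAO basis, at B3LYP-D3(BJ)/def2-SVP. By this measure, on average the three forming and breaking bonds stand at 68% of their change in bond order at the transition state, and the calculation gives a synchronicity of 0.95 at the transition state. The bond from carbon to oxygen shows a bond order of 1.17 for C2-O3 at the transition state. The carbon left behind appears as C2 with a charge of -0.07 e at the reactant end of the path and as C2 with a charge of -0.18 e at the transition state.

For the energies a convention comes in: barriers are counted from the minimum at the reactant end of the path; unless something else is named they are given in electronic energy, in the gas phase, at ωB97M-V/def2-TZVP//B3LYP-D3(BJ)/def2-SVP. The calculation gives a barrier of 88.8 kcal/mol in electronic energy above the minimum at the reactant end of the path at ωB97M-V/def2-TZVP//B3LYP-D3(BJ)/def2-SVP in the gas phase. The open chain is reached with a reaction energy of 81.0 kcal/mol in electronic energy between the minima at the two ends of the path at ωB97M-V/def2-TZVP//B3LYP-D3(BJ)/def2-SVP in the gas phase. Across the methods, the same saddle point gives a barrier in electronic energy above the minimum at the reactant end of the path in the gas phase of 85.4 kcal/mol at B3LYP-D3(BJ)/def2-SVP, 88.7 kcal/mol at M06-2X/def2-TZVP and 88.8 kcal/mol at ωB97M-V/def2-TZVP.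

The verdicts go guess by guess. On the height of the climb: the blind forecast of 78.0 kcal/mol for the barrier in electronic energy above the minimum at the reactant end of the path at ωB97M-V/def2-TZVP//B3LYP-D3(BJ)/def2-SVP in the gas phase came out 10.8 kcal/mol too low. On the place of the saddle point along the path: the blind forecast that the transition state would be late holds: the saddle point is late. On the new bond to hydrogen: the blind forecast of 1.25 Å for C9-H2 at the transition state came out 0.03 Å too long, which counts as a hit. On the ring bond: the forecast of 2.15 Å for C9-C2 came out 0.27 Å too short.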